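Start with what sits on the reacting atoms. One starting molecule, `C[CH:7]=[N+:2]=[N-:6]`, is a diazo compound: C7 at one end of the chain carries a methyl group and one hydrogen, N2 stands in the middle with the formal plus charge, and N6 at the far end has the formal minus charge. The other, `C[C:8]1=[C:5](C)C(=O)OC1=O`, is a five-membered cyclic anhydride with a carbon-carbon double bond between C5 and C8. Each of these two carbons carries one methyl group and one carbonyl carbon of the ring, and neither carries a hydrogen. The two carbonyl groups are linked through the ring oxygen. As drawn, C5 and C8 are alike, and swapping them gives the same molecule back.

The bonds that have to change can be read off the overall reaction, `C[CH:7]=[N+:2]=[N-:6].C[C:8]1=[C:5](C)C(=O)OC1=O>>C[C@@H:7]1[N:2]=[N:6][C@:5]2(C)C(=O)OC(=O)[C@:8]12C`. C7-C8 forms and N6-C5 forms. C7-N2 drops to a single bond, and C8-C5 drops to a single bond. The new ring holds C7, N2, N6, C5 and C8, five atoms, and it is fused to the anhydride ring along C5-C8.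

Both paths make this same set of changes in one and the same way on paper, and the fork lies in the hand of the new centre at C7. The centres at C5 and C8 are drawn alike in both products. Path 2 ends in `C[C@@H:7]1[N:2]=[N:6][C@:5]2(C)C(=O)OC(=O)[C@:8]12C`, and path 1 ends in `C[C@H:7]1[N:2]=[N:6][C@:5]2(C)C(=O)OC(=O)[C@:8]12C`. The methyl group and the hydrogen on C7 trade places between these two drawings, and that is the whole difference.

The forecaster pictured the C7 methyl of path 1 on the side of the methyl groups at C5 and C8. It pictured the C7 methyl of path 2 on the side of the anhydride ring, over the carbonyl group on C8. As the new bond to C8 closes, the methyl on C7 would come close to eclipsing one of the groups on C8. On path 1 that would press methyl against methyl, which the forecaster thought the more repulsive arrangement. On path 2 the methyl would face a flat carbonyl group, and the forecaster reasoned that this group was slimmer in the direction of approach. It also expected some weak stabilizing overlap between the end of the dipole and the carbonyl carbon. The forecaster expected that path 2 would have the lower barrier, and it reasoned that a definite gap would separate the two.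

What follows is electronic energy at ωB97M-V/def2-TZVP on geometries from B3LYP-D3(BJ)/def2-SVP in the gas phase wherever nothing else is named, with each barrier counted from the separated molecules. The blind forecast that path 2 would have the lower barrier holds: the barrier in electronic energy above the separated molecules at ωB97M-V/def2-TZVP//B3LYP-D3(BJ)/def2-SVP in the gas phase on path 1, 10.4 kcal/mol, is higher than that on path 2, 9.1 kcal/mol. As for the size of the gap, the blind forecast of 1.5 kcal/mol for the gap by which path 2 would lie below the other, both barriers taken in electronic energy above the separated molecules at ωB97M-V/def2-TZVP//B3LYP-D3(BJ)/def2-SVP in the gas phase, came out 0.2 kcal/mol too large, which counts as a hit.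

Now to the saddle points themselves. Bond orders are Wiberg bond orders in the IAO basis, at B3LYP-D3(BJ)/def2-SVP. On where they lie along the way, the transition state is early in both paths. Comparing how far each path has got at that point, the two paths are about the same in the mean share of their change in bond order that the two forming bonds have made, the share of its change in bond order that C7-C8 has made, the share of its change in bond order that N6-C5 has made and the synchronicity, all at the transition state.

Each path ends in its own product at C7, and the reaction energy in electronic energy between the separate, relaxed molecules of the two sides at ωB97M-V/def2-TZVP//B3LYP-D3(BJ)/def2-SVP in the gas phase on path 2, -32.6 kcal/mol, and that on path 1, -32.7 kcal/mol, are about the same.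

With both barriers in hand, path 2 is favoured over path 1, of the paths computed. In numbers, the barrier in electronic energy above the separated molecules at ωB97M-V/def2-TZVP//B3LYP-D3(BJ)/def2-SVP in the gas phase of path 1 lies 1.3 kcal/mol above that of path 2. The method behind the geometries has barriers of its own: the barrier in electronic energy above the separated molecules at B3LYP-D3(BJ)/def2-SVP in the gas phase on path 2, 5.3 kcal/mol, is lower than that on path 1, 6.8 kcal/mol.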